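How high is the barrier of this step? I write the step down as drawn: `c1cc(Sc2c(OC[CH:5]=[CH2:9])[c:3]c(c(n2)CO)N2CCC3(CCC[C@H]3N)CC2)c(Cl)c(Cl)c1>>S(c1nc(c(N2CCC3(CC2)[C@H](N)CCC3)[c:3]2[C@@H:5](COc12)[CH2:9])CO)c1c(c(ccc1)Cl)Cl`. What happens here is a closure of a five-membered ring by an aryl radical on an allyl group.

I read the structures now. C3 sits in a pyridine ring and carries no hydrogen. It is the radical centre. One neighbour of C3 bears the amine nitrogen of the spiro ring system. The other neighbour bears the ether oxygen. That oxygen holds the allyl group through a methylene carbon, and C5 is bonded to this methylene. C5 and C9 are the two alkene carbons, and C9 is the terminal one. Elsewhere on the pyridine ring I see a hydroxymethyl group and a sulfur-linked dichlorophenyl group.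

Now the bonds. C5-C3 forms. C9-C5 becomes single. Nothing breaks. In the product, C9 carries the radical and the new ring takes in the ether oxygen and its methylene.

Two questions remain about the geometry. How long is the forming bond at the transition state? How far has the alkene stretched there?

The transition state has C5-C3 measuring 2.28 Å in the transition structure and C9-C5 at 1.35 Å in the transition structure. For comparison I line up C9-C5 at 1.32 Å at the path's reactant end and C9-C5 at 1.49 Å at the end of the path. The ring closure gives C5-C3 of length 1.53 Å at the end of the path.

I commit to the geometry and turn to the height. For the energies, the measure is gas-phase electronic energy, from the minimum at the start of the path. Behind coordinates and energies stands a neural network potential named OrbMol v2. This step has a 4.8 kcal/mol barrier. Where does it finish? The closure carries a reaction energy of -29.4 kcal/mol between the path's two minima. The path began from one initial conformer. The potential imitates ωB97M-V in def2-TZVPD.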